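Question: for the step `CS[C:4](=[S:3])[O:9][CH2:8]/[CH:5]=[CH:1]/OC(C)(C)C>>CS[C:4]([S:3][C@H:1](OC(C)(C)C)[CH:5]=[CH2:8])=[O:9]`, which bonds change, and how high is the barrier at each of three levels of theory?

The new bond S3-C1 has to form and O9-C8 has to break. S3 starts on C4 and ends up joined to C1 as well, the carbon that carries the tert-butoxy group. O9 stays on C4, and so does the methylthio group. S3-C4 drops to a single bond, and C4-O9 rises to a double bond. In the chain, C5-C1 drops to a single bond, and C8-C5 rises to a double bond. As drawn, from left to right, this step is a [3,3] rearrangement of an O-allylic thiono compound to the S-allylic thiolo compound, drawn as one step.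

At the saddle point, S3, C4, O9, C8, C5 and C1 form a ring of six atoms, a boat. That saddle point and the minima on both sides were optimised at B3LYP-D3(BJ)/def2-SVP in the gas phase, and the two other levels are single points on those geometries. What does each change of level do to the barrier, how high is the barrier at each level, and what does the reaction energy come to?

What follows is electronic energy at B3LYP-D3(BJ)/def2-SVP in the gas phase, with each barrier counted from the reactant at its lowest located minimum, wherever nothing else is named. Of the two single-point levels, take first the one that shares its first name with the geometry's own level. Going from B3LYP-D3(BJ)/def2-SVP to B3LYP/6-31G(d)//B3LYP-D3(BJ)/def2-SVP, in electronic energy in the gas phase, raises the barrier, counted from the reactant at its lowest located minimum, by 1.9 kcal/mol. The second single point changes both functional and basis set. Going from B3LYP-D3(BJ)/def2-SVP to M06-2X/6-311+G(d,p)//B3LYP-D3(BJ)/def2-SVP, in electronic energy in the gas phase, raises the barrier, counted from the reactant at its lowest located minimum, by 5.7 kcal/mol.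

Now the barriers themselves, with the geometry's own level at the head. On the geometries optimised at B3LYP-D3(BJ)/def2-SVP, the saddle point's and those of the minima on both sides, the barrier in electronic energy above the reactant at its lowest located minimum in the gas phase comes to 15.9 kcal/mol at B3LYP-D3(BJ)/def2-SVP, 17.8 kcal/mol at B3LYP/6-31G(d) and 21.6 kcal/mol at M06-2X/6-311+G(d,p).

The remaining question concerns the two ends of the step, the thiono reactant and the thiolo product. For this pair the calculation gives a reaction energy that comes to -6.7 kcal/mol in electronic energy between the reactant and the product, each at its lowest located minimum at B3LYP-D3(BJ)/def2-SVP in the gas phase. Next comes a reaction energy that comes to -5.0 kcal/mol in electronic energy between the reactant and the product, each at its lowest located minimum at B3LYP/6-31G(d)//B3LYP-D3(BJ)/def2-SVP in the gas phase. The remaining level yields a reaction energy that comes to -7.2 kcal/mol in electronic energy between the reactant and the product, each at its lowest located minimum at M06-2X/6-311+G(d,p)//B3LYP-D3(BJ)/def2-SVP in the gas phase.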